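`[H]/N=[C:4](N)\[CH:3]=[C:5](\C)[C:1](C)=O`

The bonds of this step change in a ring of four reacting atoms at the saddle point, C1, C4, C3 and C5: `[H]/N=[C:4](N)\[CH:3]=[C:5](\C)[C:1](C)=O>>[H]/N=[C:4](/N)[C:1](C)=O.C[C:5]#[CH:3]`. The steps classed with this one are steps that start from one molecule, taken from a public data set and computed anew; they share one pattern of bonds with it: a carbon-carbon bond forms, two carbon-carbon bonds break and a carbon-carbon double bond becomes a triple bond. For the class it counts which bonds change and which of them share an atom, nothing else in the molecule; no member has more than 10 non-hydrogen atoms. The reactant is one open-chain molecule with an amidine unit at one end. C4 carries a doubly bonded imino nitrogen, which has one hydrogen, and a singly bonded amino nitrogen, and its third bond goes to C3. C3 bears one hydrogen and is joined by a double bond to C5. C5 bears a methyl group and, through a single bond, the carbonyl carbon C1. C1 belongs to an acetyl group and carries a doubly bonded oxygen and a methyl group. The reacting atoms thus form a chain that runs C4, C3, C5, C1, with its two end atoms unbonded in the reactant. C1-C4 forms between these end atoms. C1-C5 breaks, which detaches the acetyl group from C5. C4-C3 breaks, which detaches C3 from the amidine carbon. C5-C3 becomes a triple bond. One molecule gives two. In the product `[H]/N=[C:4](/N)[C:1](C)=O`, C4 now bears its two nitrogens and C1, and the new bond links the amidine carbon directly to the carbonyl carbon. In the product `[CH:3]#[C:5]C`, propyne, the new triple bond joins C3, bearing its hydrogen, to C5, bearing its methyl group. The two barriers are taken from the minimum at the reactant end of the path; one level serves throughout, B3LYP-D3(BJ)/def2-SVP, for geometries and harmonic frequencies too; free energies are for an ideal gas at 1 atm, 298.15 K; in this class one molecule passes through the saddle point. Zero-point energy, thermal enthalpy and entropy all change on the way up; the first two changes, and minus the temperature times the third, make the electronic barrier a free energy of activation. In free energy the barrier of this step reads 97.3 kcal/mol, in electronic energy 99.6 kcal/mol: they differ by the correction, -2.3 kcal/mol. Counted over 52 of the class's steps, the correction has a median of -3.0 kcal/mol; the middle four fifths reach from -4.0 kcal/mol to -2.1 kcal/mol; the step told here lies inside that range. The rule to carry over: electronic barrier less 3.0 kcal/mol gives the barrier in free energy, within 1.0 kcal/mol for at least four in five counted steps. Checked on this step itself: 96.6 kcal/mol from the rule, 97.3 kcal/mol from the calculation, a distance of 0.7 kcal/mol, inside the margin.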